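`COc1ccccc1[CH2:8][CH2:6][S@@:3](C)=[O:4]>>COc1ccccc1[CH:8]=[CH2:6].C[S:3][OH:4]`

`C[S@:3](=[O:4])[CH2:6][CH2:8]c1ccc(Br)cc1>>C[S:3][OH:4].Brc1ccc([CH:8]=[CH2:6])cc1`

Read from left to right, both reactions drawn here are of one class: each is a sulfoxide syn elimination.

Both reactions share one reacting core. In each reactant, S3 carries a methyl group and O4 and is bonded to the methylene carbon C6; C6 is bonded to C8, and C8 bears H8 and a substituted benzene ring. The same bond changes take place in the 2-methoxyphenyl member and the 4-bromophenyl member. The H8-O4 bond forms, the H8-C8 bond breaks, the C6-S3 bond breaks, S3-O4 drops to a single bond, and C8-C6 rises to a double bond. The one change between the two reactions is the group on C8, and it stands directly on a reacting atom. In the 2-methoxyphenyl member, that group is a benzene ring with a methoxy group on the ring carbon next to the one bonded to C8. In the 4-bromophenyl member, it is a benzene ring with a bromine atom on the ring carbon opposite the one bonded to C8. Each reaction gives two products. One is an alkene with C8 and C6 doubly bonded, the member's group on C8 and C6 as a terminal methylene. The other, common to both reactions, is methanesulfenic acid, in which S3 carries the methyl group and O4, and O4 carries the former H8.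

The barriers are told in electronic energy, in the gas phase; at 1.0 kcal/mol or less a gap counts as too close to call; for either member a barrier is the height above the reactant at its lowest located minimum; one set of geometries, from B3LYP-D3(BJ)/def2-SVP, serves both levels.

At M06-2X/def2-TZVP, the 2-methoxyphenyl member has a barrier of 34.7 kcal/mol and the 4-bromophenyl member one of 32.7 kcal/mol: the two lie 2.0 kcal/mol apart, and the 4-bromophenyl member has the lower barrier.

At ωB97M-V/def2-TZVP the calculation gives 36.6 kcal/mol for the 2-methoxyphenyl member and 34.5 kcal/mol for the 4-bromophenyl member: the 4-bromophenyl member has the lower one, by 2.1 kcal/mol.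

Between M06-2X/def2-TZVP and ωB97M-V/def2-TZVP the two barriers move by +1.9 kcal/mol (the 2-methoxyphenyl member) and +1.8 kcal/mol (the 4-bromophenyl member); taken as the 4-bromophenyl member's barrier less the 2-methoxyphenyl member's, the gap is -2.0 kcal/mol at M06-2X/def2-TZVP and -2.1 kcal/mol at ωB97M-V/def2-TZVP, a move of 0.1 kcal/mol.

With 72 pairs of 66 reactions of this class counted, a single barrier moves by a median of 1.7 kcal/mol, the gap of a pair by a median of 0.1 kcal/mol, signs left aside; eight of ten gaps keep within 0.4 kcal/mol; among the 55 pairs with a called gap at M06-2X/def2-TZVP the order is the same at ωB97M-V/def2-TZVP for 55, the other way round for none and too close to call for none; the count holds this pair too.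

Should a further pair of this class come up, carry the gap over from M06-2X/def2-TZVP to ωB97M-V/def2-TZVP unchanged and allow 0.4 kcal/mol, which covers eight cases of ten; the barriers themselves move at least twice as far: 1.7 kcal/mol in the median against 0.1 kcal/mol; the 0.4 kcal/mol comes from the spread of the gaps' moves and holds nothing of the error of either level.

The gap of this pair moves by 0.1 kcal/mol, which lies within the 0.4 kcal/mol of eight in ten; and the order stands: the lower barrier is the 4-bromophenyl member's at M06-2X/def2-TZVP and at ωB97M-V/def2-TZVP.

How often such an estimate holds was counted on some computed cases of the class; for further cases it may hold less often.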